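`[CH2:5]=[O+:1][O-:7].C[C:3]1=[CH:8]CCCC1=O>>C[C@@:3]12C(=O)CCC[C@@H:8]1[O:7][O:1][CH2:5]2`

`[CH2:5]=[O+:1][O-:7].O=C1CCC[CH:8]=[C:3]1F>>O=C1CCC[C@@H:8]2[O:7][O:1][CH2:5][C@:3]12F`

The pair shown is made of two reactions of a single class: from left to right as drawn, a 1,3-dipolar cycloaddition of a carbonyl oxide to an alkene each time.

One group separates the two reactions: C3 carries a methyl group in the methyl member and a fluoro group in the fluoro member. The left-hand side of each holds two molecules. One is the carbonyl oxide, the same in both members: a methylene end, C5, double-bonded to O1, which bears the formal positive charge and is singly bonded to O7, which bears the formal negative charge. The other is a six-membered ring ketone with a double bond between C3 and C8, and C3 is the ring atom joined to the carbonyl carbon. The right-hand side of each holds one molecule, a fused bicycle. Two new bonds stand there, C5-C3 and O7-C8. The double bonds C5-O1 and C3-C8 are gone: each drops to a single bond, and the formal charges on O1 and O7 are gone with them. A new five-membered ring runs C3, C5, O1, O7, C8 and shares C3-C8 with the six-membered ring. The changed group sits directly on C3, an atom whose bonds change, on both sides. On the left C3 is an alkene carbon; on the right it is bonded to the group, C5, C8 and the carbonyl carbon.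

The same structures, optimised at B3LYP-D3(BJ)/def2-SVP, are used for both kinds of energy, and the harmonic frequencies come from that level; right-hand side less left-hand side, taken between the separate, relaxed molecules of the two sides: that is either member's reaction energy; a difference of 1.0 kcal/mol or less is too close to call; above that, the lower reaction energy is the more negative or less positive one; what is compared throughout is the reaction energy at B3LYP-D3(BJ)/def2-SVP in the gas phase; the conditions behind a free energy are an ideal gas at 1 atm for each molecule, and 298.15 K; both reactions join two molecules into one; the entropy lost with the free motion of two molecules enters only the free energy, with a plus sign.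

The reaction energies in electronic energy are -61.8 kcal/mol (the methyl member) and -62.5 kcal/mol (the fluoro member); with a difference of 0.7 kcal/mol no lower member is named.

Taken in free energy, the reaction energy is -43.9 kcal/mol in the methyl member's case and -45.1 kcal/mol in the fluoro member's, so that the fluoro member lies 1.2 kcal/mol lower.

Subtracting the methyl member's reaction energy from the fluoro member's gives the energy of a formal exchange: the fluoro member's reaction forwards, the methyl member's backwards.

The shifts from electronic energy to free energy are +17.9 kcal/mol (the methyl member) and +17.4 kcal/mol (the fluoro member); with its sign, the difference is -0.7 kcal/mol before and -1.2 kcal/mol after the change, 0.5 kcal/mol apart.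

From 175 reactions of this class 196 pairs were formed and counted: 0.4 kcal/mol is the median size of a difference's change, 17.9 kcal/mol that of a reaction energy's shift; in eight pairs out of ten the change is 0.8 kcal/mol or less; ranking is possible in electronic energy for 136 pairs: in free energy the ranking comes out the same in 121, opposite in none, too close to call in 15; this pair was itself counted.

For one more pair from the class, the difference in electronic energy is kept as the estimate in free energy, with 0.8 kcal/mol either way covering eight cases out of ten; the ranking is kept in 121 of 136 ranked pairs; single reaction energies are shifted at least twice as much, 17.9 kcal/mol against 0.4 kcal/mol in the median; the accuracy of the harmonic treatment is not what these counts test.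

This pair's own difference changes by 0.5 kcal/mol between the two settings, within the rule's 0.8 kcal/mol; no ranking can be given in electronic energy; in free energy the fluoro member is the lower.

How often such an estimate holds was counted on some computed cases of the class; for further cases it may hold less often.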